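How far does the computed barrier of this step, `C[B:8](C)[CH2:2]/[CH:4]=[CH:6]\c1cccc(Cl)c1>>C[B:8](C)[C@H:6](c1cccc(Cl)c1)[CH:4]=[CH2:2]`, depend on the kind of calculation, and what do I allow for on a next step of its class?

The bond to be made is B8-C6, and the bond to be broken is B8-C2. As drawn, from left to right, this step is a 1,3-borotropic shift of an allylboron compound.

Let us take the reactant, `C[B:8](C)[CH2:2]/[CH:4]=[CH:6]\c1cccc(Cl)c1`, slowly, reading it from the boron end. B8 carries two methyl groups and the methylene carbon C2, which gives boron three carbon neighbours. C2 bears two hydrogens and is joined to C4. C4 bears one hydrogen and is joined by a double bond to C6. C6 bears one hydrogen and an aryl ring, a benzene ring with a chlorine atom meta to the point of attachment. The double bond is drawn as Z, with C2 and the aryl ring on one side of it. The three carbons C2, C4 and C6 form the reacting chain, with boron on one end of it and the aryl ring on the other.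

Now the bonds of the chain. C2-C4 rises to a double bond, and C4-C6 drops to a single bond. The two methyl groups stay on boron, and the aryl ring with its chlorine stays on C6. C2 keeps its two hydrogens and C4 its one.

The product, `[CH2:2]=[CH:4][C@H:6]([B:8](C)C)c1cccc(Cl)c1`, has boron and the aryl ring on one carbon: C6 now bears B8, the ring and one hydrogen, and it is drawn as a stereocentre of defined configuration. C2 is now a terminal methylene end. Reactant and product are neutral isomers, with no formal charge on any atom.

Barriers from the reactant at its lowest located minimum, in electronic energy, in the gas phase, on geometries optimised at B3LYP-D3(BJ)/def2-SVP. 17.2 kcal/mol at B3LYP-D3(BJ)/def2-SVP, 14.1 kcal/mol at ωB97M-V/def2-TZVP: this step's barrier moves by -3.1 kcal/mol between the two. Among the 87 steps of its class computed alike the median move is -1.5 kcal/mol; between -2.9 kcal/mol and -0.6 kcal/mol lie eight of ten: this step lies under the lower end of that span. Add the class's median to a barrier at B3LYP-D3(BJ)/def2-SVP: in eight of ten or more of these steps the sum lay within 1.4 kcal/mol of the barrier at ωB97M-V/def2-TZVP; on a next step of the class allow for as much. On this step itself 17.2 kcal/mol with the median added gives 15.7 kcal/mol, 1.6 kcal/mol from the 14.1 kcal/mol at ωB97M-V/def2-TZVP: outside that allowance; taken as it is, the barrier at B3LYP-D3(BJ)/def2-SVP misses that at ωB97M-V/def2-TZVP by 3.1 kcal/mol; this step is one of the 87 steps counted.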